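Read as drawn, `CC(=O)[CH:7]=[N+:4]=[N-:8].CCC(=O)[C:2](C)=[CH2:1]>>CCC(=O)[C@:2]1(C)[C@H:7](C(C)=O)[N:4]=[N:8][CH2:1]1` places an acetyl group and a hydrogen on the diazo carbon C7, and a methyl group and a propanoyl group on the alkene carbon C2, whose partner C1 is a terminal methylene. The far end of the diazo group is the nitrogen N8. Two bonds form, C7-C2 and N8-C1, and they close a ring of five atoms in the product, while C7-N4 and C2-C1 each drop to a single bond. As drawn, from left to right, this step is a 1,3-dipolar cycloaddition of a diazo compound to an alkene.

The forecaster reasoned that the acetyl group would slow the addition by drawing electron density from C7. It reasoned that joining C7 to the substituted carbon C2 would be an electronically mismatched pairing. Both effects were expected to push the barrier up. The forecaster reasoned that trading two pi bonds for two sigma bonds would release energy. Lost conjugation between the diazo group and its ketone should take some of that energy back.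

To put numbers on the step, here the level is ωB97M-V/def2-TZVP//B3LYP-D3(BJ)/def2-SVP in the gas phase, energies are told in electronic energy and a barrier is measured from the separated molecules, save where something else is named. The saddle point stands at a barrier that comes to 16.5 kcal/mol above the separated molecules, in electronic energy at ωB97M-V/def2-TZVP//B3LYP-D3(BJ)/def2-SVP in the gas phase. The blind forecast of 21.0 kcal/mol for the barrier in electronic energy above the separated molecules at ωB97M-V/def2-TZVP//B3LYP-D3(BJ)/def2-SVP in the gas phase was 4.5 kcal/mol too high.

That figure is one of several for the same saddle point. Zero-point energy comes first, with a barrier that comes to 18.0 kcal/mol above the separated molecules, in electronic energy with zero-point energy at ωB97M-V/def2-TZVP//B3LYP-D3(BJ)/def2-SVP in the gas phase. Enthalpy then brings a barrier that comes to 17.2 kcal/mol above the separated molecules, in enthalpy at ωB97M-V/def2-TZVP//B3LYP-D3(BJ)/def2-SVP in the gas phase. The step to free energy yields a barrier that comes to 32.0 kcal/mol above the separated molecules, in free energy (harmonic, 1 atm) at ωB97M-V/def2-TZVP//B3LYP-D3(BJ)/def2-SVP in the gas phase. The treatment of low modes after Grimme places the entropy of each vibration between that of a harmonic oscillator and that of a free rotor, the closer to the rotor the softer the vibration, while zero-point energy and enthalpy stay harmonic. That treatment arrives at a barrier that comes to 32.3 kcal/mol above the separated molecules, in free energy (low modes after Grimme, 1 atm) at ωB97M-V/def2-TZVP//B3LYP-D3(BJ)/def2-SVP in the gas phase. A change of standard state leaves a barrier that comes to 30.1 kcal/mol above the separated molecules, in free energy (harmonic, 1 M) at ωB97M-V/def2-TZVP//B3LYP-D3(BJ)/def2-SVP in the gas phase. With the Grimme treatment, the same change leaves a barrier that comes to 30.4 kcal/mol above the separated molecules, in free energy (low modes after Grimme, 1 M) at ωB97M-V/def2-TZVP//B3LYP-D3(BJ)/def2-SVP in the gas phase.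

The geometries can also be kept while the method changes. With the saddle point and the minima on both sides kept as optimised at B3LYP-D3(BJ)/def2-SVP, the barrier in electronic energy above the separated molecules in the gas phase comes to 11.4 kcal/mol at B3LYP-D3(BJ)/def2-SVP, 10.3 kcal/mol at B3LYP-D3(BJ)/6-31G(d), 16.2 kcal/mol at ωB97X-D/6-311+G(d,p) and 16.5 kcal/mol at ωB97M-V/def2-TZVP. Taking the geometry's own level as reference, in electronic energy in the gas phase, the change from B3LYP-D3(BJ)/def2-SVP to B3LYP-D3(BJ)/6-31G(d)//B3LYP-D3(BJ)/def2-SVP lowers the barrier, counted from the separated molecules, by 1.1 kcal/mol. On the same reference, in electronic energy in the gas phase, the change from B3LYP-D3(BJ)/def2-SVP to ωB97X-D/6-311+G(d,p)//B3LYP-D3(BJ)/def2-SVP raises the barrier, counted from the separated molecules, by 4.8 kcal/mol.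

Solvent enters last: going from the gas phase to a conductor-like polarizable continuum model of acetonitrile at B3LYP-D3(BJ)/def2-SVP, in electronic energy, raises the barrier, counted from the separated molecules, by 2.5 kcal/mol, and going from the gas phase to the SMD (solvation model based on density) continuum model of acetonitrile at B3LYP-D3(BJ)/def2-SVP, in electronic energy, raises the barrier, counted from the separated molecules, by 2.0 kcal/mol. The other solvent gives a further pair: going from the gas phase to a conductor-like polarizable continuum model of toluene at B3LYP-D3(BJ)/def2-SVP, in electronic energy, raises the barrier, counted from the separated molecules, by 1.3 kcal/mol, and going from the gas phase to the SMD (solvation model based on density) continuum model of toluene at B3LYP-D3(BJ)/def2-SVP, in electronic energy, raises the barrier, counted from the separated molecules, by 1.7 kcal/mol.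

The step leads to the closed ring. The path ends with a -22.8 kcal/mol reaction energy between the minima at the two ends of the path, in electronic energy at ωB97M-V/def2-TZVP//B3LYP-D3(BJ)/def2-SVP in the gas phase. It also has a -14.1 kcal/mol reaction energy between the minima at the two ends of the path, in electronic energy at B3LYP-D3(BJ)/def2-SVP in the gas phase. The step further shows a -29.2 kcal/mol reaction energy between the separate, relaxed molecules of the two sides, in electronic energy at ωB97M-V/def2-TZVP//B3LYP-D3(BJ)/def2-SVP in the gas phase. The blind forecast of -30.0 kcal/mol for the reaction energy in electronic energy between the separate, relaxed molecules of the two sides at ωB97M-V/def2-TZVP//B3LYP-D3(BJ)/def2-SVP in the gas phase was 0.8 kcal/mol too low, which counts as a hit.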